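Start with what sits around the reacting atoms. In `CCC(=O)[N-:4][N+:9](C)=[CH2:2]` the nitrogen N4 carries a formal negative charge and is bonded on one side to the carbonyl carbon of a propanoyl group and on the other to N9. N9 carries the formal positive charge, holds a methyl group, and is drawn with a double bond to the methylene carbon C2. The three atoms C2, N9 and N4 form the chain that reacts. The partner, `Cl[C:1]#[CH:6]`, is an alkyne with chlorine on C1 and a hydrogen on C6.

The product, `CCC(=O)[N:4]1[N:9](C)[CH2:2][C:1](Cl)=[CH:6]1`, is a five-membered ring. Reading the connections off the drawing, C2 is joined to the chlorine-bearing carbon and N4 to the carbon that keeps its hydrogen. Two bonds form: C2-C1 is a new bond between carbons, and N4-C6 is a new bond between nitrogen and carbon. To pay for them, C2-N9 drops to a single bond, and the triple bond of the alkyne is drawn as a double bond in the ring. The acyl group stays on N4, the methyl group on N9 and the chlorine on C1.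

The drawings leave several things open. How high is the climb? Where on the path does the top lie? Do the bond changes come in one go, or is there a pause between them? How do the two new contacts stand at chosen points along the way?

Two conventions come ahead of any value. On the energies, energies are given in electronic energy at B3LYP-D3(BJ)/def2-SVP in the gas phase, unless something else is named, and a barrier is counted from the complex of the two partners. On the electronic bookkeeping, charges are IAO charges and bond orders are Wiberg bond orders in the IAO basis.

As for the shape of the path, along the path the bonds change in one stage.

Now walk from the reactant end. The thing to look at is the pair of gaps between the ends of the three-atom chain and the two alkyne carbons, and what the energy is while those gaps are still wide. In the calculation, 24% into the stretch of the path in which the bonds change, the electronic energy at B3LYP-D3(BJ)/def2-SVP in the gas phase stands at 11.2 kcal/mol above the complex of the two partners; C2-C1 is 2.36 Å long (bond order 0.22), N4-C6 is 2.35 Å long (0.20).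

Where is the top from here? The computed path says that the transition state lies at 27% of the stretch of the path in which the bonds change, and judged by how far the bond changes have come, the transition state is early.

Beyond the top, the same two contacts are worth another look, this time near the middle of the stretch, with an eye on each length and each bond order in turn. There, 51% into the stretch of the path in which the bonds change, the electronic energy at B3LYP-D3(BJ)/def2-SVP in the gas phase stands at 1.6 kcal/mol above the complex of the two partners; C2-C1 is 1.91 Å long (bond order 0.66), N4-C6 is 2.14 Å long (0.50).

Each new bond also has its own midpoint on the path. For the carbon-carbon contact, C2-C1 reaches half of its change at 43% of the stretch of the path in which the bonds change. For the nitrogen-carbon contact, N4-C6 reaches half of its change at 57% of that stretch.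

That leaves the height of the climb, the figure a chemist planning this ring closure asks about. The path's own top corresponds to an 11.4 kcal/mol barrier in electronic energy above the complex of the two partners at B3LYP-D3(BJ)/def2-SVP in the gas phase. A single-point energy on the same geometries yields a 14.3 kcal/mol barrier in electronic energy above the complex of the two partners at ωB97M-V/def2-TZVP//B3LYP-D3(BJ)/def2-SVP in the gas phase.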